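`C[SiH:4](C)[CH2:6][C:1](c1cccc(C#N)c1)=[O:3]>>C[SiH:4](C)[O:3][C:1](c1cccc(C#N)c1)=[CH2:6]`

`C[SiH:4](C)[CH2:6][CH:1]=[O:3]>>C[SiH:4](C)[O:3][CH:1]=[CH2:6]`

Taken from left to right as drawn, the one reaction is a 1,3-shift of a silyl group from carbon to oxygen and so is the other.

The single change between the two structures is the group on C1: the 3-cyanophenyl member carries a 3-cyanophenyl ring there, and the hydrogen member carries a hydrogen atom. On the left-hand side of each reaction, C1 is double-bonded to O3 and singly bonded to the methylene carbon C6, and C6 bears the silicon atom Si4. The left-hand side of the 3-cyanophenyl member is thus a ketone, and that of the hydrogen member an aldehyde. On the right-hand side of each stands a silyl enol ether, with Si4 on O3 and C6 as a methylene end. In both members the right-hand side has the new bond Si4-O3, and Si4-C6 is gone; C6-C1 rises to a double bond and C1-O3 drops to a single bond. The changed group sits on C1 on both sides, and C1 is itself an atom whose bonds change. It stands next to C6 and O3, and two bonds from Si4 on either side. Within the ring of the 3-cyanophenyl member, the cyano group stands meta to C1.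

Only the medium changes; the reaction energies stay electronic and at B3LYP-D3(BJ)/def2-SVP; right-hand side less left-hand side, taken between the reactant and the product, each at its lowest located minimum: that is either member's reaction energy; lower means more negative or less positive, and a lower member is named only where the two differ by more than 1.0 kcal/mol; the structures of reactants and products were optimised once, in the gas phase, and both media use them. For the reaction energy in the gas phase the calculation returns -7.3 kcal/mol for the 3-cyanophenyl member and -9.5 kcal/mol for the hydrogen member, so that the hydrogen member lies 2.2 kcal/mol lower. The 3-cyanophenyl member's reaction energy in a conductor-like polarizable continuum model of acetonitrile amounts to -5.4 kcal/mol, the hydrogen member's to -7.6 kcal/mol; the difference comes to 2.2 kcal/mol, and the lower value belongs to the hydrogen member. Run the hydrogen member's reaction forwards and the 3-cyanophenyl member's backwards, on paper: the energy of that exchange is the hydrogen member's reaction energy less the 3-cyanophenyl member's. The step from the gas phase to the conductor-like model of acetonitrile changes the reaction energy of the 3-cyanophenyl member by +1.9 kcal/mol and that of the hydrogen member by +1.9 kcal/mol; the difference is -2.2 kcal/mol both times: unchanged to the tenth. For 196 pairs from 185 reactions of the class, one reaction energy shifts by 1.9 kcal/mol and a pair's difference by 0.4 kcal/mol (median sizes); in eight pairs out of ten the difference changes by 0.7 kcal/mol at most; a lower member can be named in the gas phase in 145 pairs: in the conductor-like model of acetonitrile the same member is lower in 135, the other in none, and the call is too close in 10; this pair was itself counted. If the pair is a new one of this class, estimate the difference in the conductor-like model of acetonitrile by the one in the gas phase; eight times out of ten the two lie within 0.7 kcal/mol; in 135 of the 145 ranked pairs the lower member stays the same; single reaction energies are shifted at least twice as much, 1.9 kcal/mol against 0.4 kcal/mol in the median; the 0.7 kcal/mol reflects how the differences scatter, not how accurate the continuum model is. The rule holds exactly here: the difference is the same to the tenth at both settings; and the hydrogen member keeps the lower reaction energy from the gas phase to the conductor-like model of acetonitrile.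

How often such an estimate holds was counted on some computed cases of the class; for further cases it may hold less often.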